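`FC[C:7](CF)=[O+:9][O-:2].[OH2:5]`

Which bonds change when this carbonyl oxide meets water, and what can I say about the step's energy from its two sides alone?

Start with the drawing, where C7 bears two fluoromethyl groups, each with its fluorine on the carbon next to C7: `FC[C:7](CF)=[O+:9][O-:2].[OH2:5]>>FC[C:7](CF)([O:9][OH:2])[OH:5]`.

As drawn, from left to right, this step is an addition of the O-H bond of a single water or alcohol molecule across a carbonyl oxide, computed in the gas phase.

Two molecules stand on the left. One is the carbonyl oxide, in which C7 is double-bonded to O9; O9 carries a formal positive charge, and O2, at the end of the chain, carries a formal negative charge. The other is water, with O5 as its oxygen and H5 as one of its hydrogens. A single molecule stands on the right. The C7-O5 bond is new, and it makes O5 a hydroxyl group on C7. The O2-H5 bond is new as well, and it completes a hydroperoxy group on C7, through O9 and O2. The O5-H5 bond is gone, with the former H5 now on O2. O9 and O2 are neutral on the product side, and C7-O9 drops to a single bond.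

Throughout this class two molecules become one; both reaction energies are taken between the separate, relaxed molecules of the two sides, the reactant side's energy being taken off the product side's; everything here is at B3LYP-D3(BJ)/def2-SVP in the gas phase, the geometries and harmonic frequencies too.

The correction of this step is +4.9 kcal/mol: its reaction energy is -51.3 kcal/mol in electronic energy and -46.4 kcal/mol with zero-point energy.

The correction is a change in zero-point energy, the energy that every vibration keeps even at absolute zero: one molecule made from two has more vibrations than the two had together.

Leaving the class aside and counting all 22,029 computed steps in which two molecules become one, none larger than 28 non-hydrogen atoms, the median correction is +4.5 kcal/mol, four in five from +3.4 kcal/mol to +5.6 kcal/mol; without a class to go by, the estimate is the electronic reaction energy plus 4.5 kcal/mol, give or take 1.1 kcal/mol. That margin comes from the classes counted, most of them cycloadditions, and holds less often outside them.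

The 95 steps counted for this class have their median correction at +3.7 kcal/mol, and four in five of the corrections lie between +2.9 kcal/mol and +4.9 kcal/mol; this step's own correction lies at the upper end of that range.

To estimate the reaction energy with zero-point energy of a further step of this class, add 3.7 kcal/mol to its electronic reaction energy and allow 1.2 kcal/mol, that range's farthest reach from its median; it is the correction's spread that the margin measures: how accurate the reaction energy is at this level is another matter.

Here the rule by the count of molecules yields -46.8 kcal/mol and the calculation -46.4 kcal/mol: a gap of 0.4 kcal/mol, inside that rule's margin of 1.1 kcal/mol.

With the class known, -51.3 kcal/mol plus 3.7 kcal/mol comes to -47.6 kcal/mol, which leaves 1.2 kcal/mol to the computed -46.4 kcal/mol, inside the class's margin of 1.2 kcal/mol; on this step the rule by the count of molecules is the closer of the two.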